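`C=[C:4]1[C:1](=O)[O:9][C:5]1=O`

What has to happen to the bonds? C5-C4 breaks and C1-O9 breaks. Those are the two ring bonds that hold C5 and O9 to the remaining atoms of `C=[C:4]1[C:1](=O)[O:9][C:5]1=O`. In that molecule C4, C1, O9 and C5 make up a ring of four atoms as drawn; C4 carries a methylene group outside the ring, and both C1 and C5 carry a carbonyl oxygen. Once the two bonds are gone, C5 and O9 leave as `O=[C:5]=[O:9]`, and C4 and C1 stay joined in `C=[C:4]=[C:1]=O`. In the drawn structures C1-C4 rises to a double bond, and C5-O9 rises to a double bond as well. At the saddle point the reacting atoms form a ring of four atoms.

So much can be read from the drawings. They are silent on the cost. How high is the barrier for cutting two ring bonds in the same step? Where do the fragments lie in energy against the intact ring? And how far does either answer depend on the level that is asked?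

Before any energy can mean something, its convention has to be fixed: the level is B3LYP-D3(BJ)/def2-SVP in the gas phase and the energies are given in electronic energy, unless something else is named; a barrier is counted from the minimum at the reactant end of the path. The saddle point and the minima on both sides were optimised at that level, and every other level is a single point on those geometries.

With the convention in place the barrier can be asked for, and the calculation finds a 31.6 kcal/mol barrier in electronic energy above the minimum at the reactant end of the path at B3LYP-D3(BJ)/def2-SVP in the gas phase. For the fragments against the ring it returns a reaction energy in electronic energy between the minima at the two ends of the path at B3LYP-D3(BJ)/def2-SVP in the gas phase that comes to 11.6 kcal/mol.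

What does the dispersion term contribute to this number? Leaving it out, the single points yield a 32.2 kcal/mol barrier in electronic energy above the minimum at the reactant end of the path at B3LYP/def2-SVP//B3LYP-D3(BJ)/def2-SVP in the gas phase. As for the term itself, at B3LYP-D3(BJ)/def2-SVP, in electronic energy, the D3(BJ) dispersion term moves the barrier, counted from the minimum at the reactant end of the path, by 0.6 kcal/mol, which counts as about the same. The fragments then stand at a reaction energy in electronic energy between the minima at the two ends of the path at B3LYP/def2-SVP//B3LYP-D3(BJ)/def2-SVP in the gas phase that comes to 10.9 kcal/mol.

What remains is the third level, which differs from the geometry's own in both parts of its name. On this step, going from B3LYP-D3(BJ)/def2-SVP to ωB97M-V/def2-TZVP//B3LYP-D3(BJ)/def2-SVP, in electronic energy in the gas phase, raises the barrier, counted from the minimum at the reactant end of the path, by 3.0 kcal/mol. The computed result there is a 34.6 kcal/mol barrier in electronic energy above the minimum at the reactant end of the path at ωB97M-V/def2-TZVP//B3LYP-D3(BJ)/def2-SVP in the gas phase. For the two ends of the path the same single points yield a reaction energy in electronic energy between the minima at the two ends of the path at ωB97M-V/def2-TZVP//B3LYP-D3(BJ)/def2-SVP in the gas phase that comes to 15.1 kcal/mol.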